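Which bonds have to be made and which have to be broken, and between which labelled atoms, in `N#CC[N:1]=[N+:8]=[N-:3].C[C:6]#[C:7]C#N>>C[c:6]1[n:3][n:8][n:1](CC#N)[c:7]1C#N`?

The step drawn here, read from left to right, is a 1,3-dipolar cycloaddition of an azide to an alkyne.

Start with the two molecules on the left. `N#CC[N:1]=[N+:8]=[N-:3]` is an azide, a chain of three nitrogens, N1, N8 and N3, with a formal positive charge on the central N8 and a formal negative charge on the terminal N3. N1 carries a cyanomethyl group, a methylene linked to a cyano group. The partner `C[C:6]#[C:7]C#N` is an alkyne whose triple bond runs between C6 and C7; C6 carries a methyl group and C7 carries a cyano group. Two new bonds are drawn on the right: N1-C7 and N3-C6. Each end of the azide chain is joined to one alkyne carbon, and a five-membered ring closes, made of N1, N8, N3, C6 and C7. No bond is drawn as broken. The triple bond C7-C6 and the double bond N8-N3 of the left side both stand in that ring on the right. The product `C[c:6]1[n:3][n:8][n:1](CC#N)[c:7]1C#N` is a triazole with no formal charges. On its ring the two substituents with a cyano group are neighbours, on N1 and C7, and the methyl group on C6 has N3 as its neighbour.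

Reaction energies are differences between the separate, relaxed molecules of the two sides; one set of geometries, optimised at B3LYP-D3(BJ)/def2-SVP, serves both levels; all energies are electronic energies in the gas phase. This step's reaction energy reads -65.0 kcal/mol at M06-2X/def2-TZVP and -69.3 kcal/mol at ωB97M-V/def2-TZVP, a shift of -4.3 kcal/mol. In this class, with 427 steps counted, the median shift is -3.5 kcal/mol, with eight of ten between -4.5 kcal/mol and -3.1 kcal/mol; among those counted, this step lies inside that span. With a further step of this class in hand, the estimate of the reaction energy at ωB97M-V/def2-TZVP is the value at M06-2X/def2-TZVP less 3.5 kcal/mol, usually to within 1.0 kcal/mol, that span's farthest reach from its median; such a margin covers the move from one level to the other and says nothing of the error left at the second. Worked on this step, -65.0 kcal/mol less 3.5 kcal/mol makes -68.5 kcal/mol, where ωB97M-V/def2-TZVP gives -69.3 kcal/mol, 0.8 kcal/mol away, inside the margin.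

How often such an estimate holds was counted on some computed cases of the class; for further cases it may hold less often.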